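`C[C:8](C)=[N+:5]=[N-:9].CC[CH:4]=[C:3](C)C>>CC[C@H:4]1[N:9]=[N:5][C:8](C)(C)[C:3]1(C)C`

`C[C:8](C)=[N+:5]=[N-:9].C[C:3](C)=[CH:4]CC#N>>C[C:8]1(C)[N:5]=[N:9][C@@H:4](CC#N)[C:3]1(C)C`

As drawn, from left to right, either reaction is a 1,3-dipolar cycloaddition of a diazo compound to an alkene.

Common to the ethyl member and the cyanomethyl member is the diazo compound `C[C:8](C)=[N+:5]=[N-:9]`. Its C8 carries two methyl groups and is double-bonded to N5, which bears the positive formal charge; N5 is double-bonded in turn to the terminal N9, which bears the negative one. The other partner in each case is an alkene with a C3-C4 double bond: C3 carries two methyl groups, and C4 carries one hydrogen and one further group. In both reactions two bonds form, C8-C3 and N9-C4, and no bond breaks outright. C8-N5 drops to a single bond, and so does C3-C4. The one group that is changed stands on C4, an atom on which a new bond forms. In the ethyl member the alkene `CC[CH:4]=[C:3](C)C` carries an ethyl group there; in the cyanomethyl member the alkene `C[C:3](C)=[CH:4]CC#N` carries a methylene bearing a cyano group. Each product is a neutral ring of five atoms, C3, C4, N9, N5 and C8, with a double bond between N5 and N9. C3 and C8 each retain two methyl groups, and C4, drawn as a stereocentre, keeps its hydrogen and the changed group.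

Every barrier below is an electronic energy at B3LYP-D3(BJ)/def2-SVP; which barrier is the lower is said only for gaps over 1.0 kcal/mol; each structure is the one optimised in the gas phase, with the solvent model added by a single-point calculation; for either member a barrier is the height above the separated molecules. In the gas phase the barrier is 14.1 kcal/mol for the ethyl member and 10.6 kcal/mol for the cyanomethyl member: the cyanomethyl member has the lower barrier, by 3.5 kcal/mol. The ethyl member's barrier stands at 14.7 kcal/mol and the cyanomethyl member's at 12.1 kcal/mol in a conductor-like polarizable continuum model of toluene; between the two lies a gap of 2.6 kcal/mol, the cyanomethyl member being the lower. Going from the gas phase to the conductor-like model of toluene, the barrier of the ethyl member moves by +0.6 kcal/mol, that of the cyanomethyl member by +1.5 kcal/mol: the gap (the cyanomethyl member's barrier less the ethyl member's) goes from -3.5 kcal/mol to -2.6 kcal/mol and so moves by 0.9 kcal/mol. Among 143 counted pairs that 163 reactions of the class form, the median size of a barrier's move is 0.5 kcal/mol, that of a gap's move 0.3 kcal/mol; 0.6 kcal/mol or less is the move of eight gaps in ten; of the 119 pairs with a called gap in the gas phase the order is the same in the conductor-like model of toluene for 118, the other way round for none and too close to call for 1; this pair is one of those counted. For a further pair of this class, what the gap is in the gas phase serves as the estimate in the conductor-like model of toluene, and eight of ten stay within 0.6 kcal/mol of that; the barriers themselves move somewhat further: 0.5 kcal/mol in the median against 0.3 kcal/mol, less than twice as far; what is counted is what the change of medium does to a pair's gap, not the error of the continuum model. The gap of this pair moves by 0.9 kcal/mol, which lies beyond the 0.6 kcal/mol that covers eight cases of ten; the cyanomethyl member has the lower barrier in the gas phase and in the conductor-like model of toluene alike: the order holds.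

How often such an estimate holds was counted on some computed cases of the class; for further cases it may hold less often.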